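`C[CH:5]=[N+:8]=[N-:1].C[C:4](C1CCC1)=[CH2:2]`

Two bonds have to be made, C5-C2 and N1-C4, in the reaction `C[CH:5]=[N+:8]=[N-:1].C[C:4](C1CCC1)=[CH2:2]>>C[C@H:5]1[N:8]=[N:1][C@@:4](C)(C2CCC2)[CH2:2]1`. C5-N8 drops to a single bond, and C2-C4 drops to a single bond; each of these two is drawn double on the left and single on the right. As drawn, from left to right, this step is a 1,3-dipolar cycloaddition of a diazo compound to an alkene.

The structures show what each atom brings. In `C[CH:5]=[N+:8]=[N-:1]`, C5 carries a methyl group and a hydrogen and is doubly bonded to N8, which bears the formal positive charge, while N1, the end of the chain, bears the formal negative charge. In `C[C:4](C1CCC1)=[CH2:2]`, C2 is the methylene end of the double bond, and C4 carries a methyl group and a cyclobutyl ring, a four-membered ring in which no bond is drawn to change. The new links join the two chains at both ends, C5 to C2 and N1 to C4, so a five-membered ring closes in `C[C@H:5]1[N:8]=[N:1][C@@:4](C)(C2CCC2)[CH2:2]1`. In that ring C2 lies between C5 and C4, and N8 and N1 lie between the same two carbons on the other side. C2 carries two hydrogens on both sides of the reaction. C5 and C4 are the two stereocentres of the ring as drawn.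

For the path from the two partners to this ring, energies are given in electronic energy at B3LYP-D3(BJ)/def2-SVP in the gas phase and a barrier is counted from the complex of the two partners, unless something else is named. Throughout, by bond order is meant the Wiberg bond order in the IAO basis.

Where does the transition state lie? The transition state is reached at 35% of the stretch of the path in which the bonds change. The atoms to look at are C5 with C2 and N1 with C4: 35% into the stretch of the path in which the bonds change, the electronic energy at B3LYP-D3(BJ)/def2-SVP in the gas phase stands at 16.3 kcal/mol above the complex of the two partners; C5-C2 is 2.25 Å long (bond order 0.34), N1-C4 is 2.33 Å long (0.26).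

How high is the barrier? In the calculation the climb comes out as a 16.3 kcal/mol barrier in electronic energy above the complex of the two partners at B3LYP-D3(BJ)/def2-SVP in the gas phase. A second calculation gives an 18.7 kcal/mol barrier in electronic energy above the complex of the two partners at ωB97M-V/def2-TZVP//B3LYP-D3(BJ)/def2-SVP in the gas phase.

How far have the forming bonds changed at the transition state? At the transition state the two forming bonds stand, on average, at 31% of their change in bond order; under 40% counts as early and over 60% as late, so it is early; the per cent of the stretch measures something else, the place on the way. Along the path the bonds change in one stage.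

Then the bonds to look at are again C5-C2 and N1-C4: 98% into the stretch of the path in which the bonds change, the electronic energy at B3LYP-D3(BJ)/def2-SVP in the gas phase stands at 24.2 kcal/mol below the complex of the two partners; C5-C2 is 1.57 Å long (bond order 0.97), N1-C4 is 1.67 Å long (0.85). The path goes on beyond the point at 98% of that stretch: the energy there is still 7.0 kcal/mol above the minimum at the product end of the path. The calculation finds a -31.2 kcal/mol reaction energy in electronic energy between the minima at the two ends of the path at B3LYP-D3(BJ)/def2-SVP in the gas phase. This step's reaction energy is better taken from ωB97M-V/def2-TZVP, which on the same geometries gives -39.0 kcal/mol.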